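Bonds to make and break, by atom label, read off the drawing: `COC(OC)[N:7]=[C:4]=[N:2]C.C[C:10](=[O:3])[OH:9]>>COC(OC)/[N:7]=[C:4](/[NH:2]C)[O:3][C:10](C)=[O:9]`. The step drawn here, read from left to right, is an addition of a carboxylic acid to a carbodiimide over a ring of six, giving the O-acylisourea. N2-H9 and C4-O3 form, and O9-H9 breaks. The carbodiimide is `C[N:2]=[C:4]=[N:7]C(OC)OC`: C4 is double-bonded to N2 and to N7. N2 carries a methyl group. N7 carries a carbon with two methoxy groups and one hydrogen on it. The acid is `C[C:10](=[O:3])[OH:9]`: C10 bears a methyl group, the carbonyl oxygen O3 and the hydroxyl oxygen O9, and H9 is on O9. H9 passes from O9 to N2. N2-C4 drops to a single bond, and in the product, `C[NH:2]/[C:4](=[N:7]/C(OC)OC)[O:3][C:10](C)=[O:9]`, N2 has three single bonds: to its methyl group, to the former H9 and to C4. O3 ends up between C4 and C10, and O3-C10 drops to a single bond. C10-O9 rises to a double bond, and O9 is the carbonyl oxygen of the product's acetyl group. C4 has three neighbours as drawn in the product: N2, N7 and O3. A barrier is counted from the separated molecules; the geometries are those optimised in the gas phase, and a solvent model enters by single-point energies on them; barriers are told in electronic energy, at B3LYP-D3(BJ)/def2-SVP. This step's barrier is 2.0 kcal/mol in the gas phase and 5.8 kcal/mol in a conductor-like polarizable continuum model of acetonitrile: the change of medium shifts the barrier by +3.8 kcal/mol. With 31 steps of this class counted, the same change of medium shifts the barrier by +4.1 kcal/mol in the median, and by +2.8 kcal/mol to +4.7 kcal/mol in eight of ten; this step, itself counted, lies within that span. Turning to a further step of this class, its barrier in the gas phase plus 4.1 kcal/mol stands for the one in the conductor-like model of acetonitrile; the margin that goes with the estimate is 1.3 kcal/mol, the farthest that the span runs from its median; what the margin covers is the shift's spread among the counted steps, not a model's error. Taking this step as the case, 2.0 kcal/mol plus 4.1 kcal/mol is 6.1 kcal/mol; the calculation in the conductor-like model of acetonitrile gives 5.8 kcal/mol, so that 0.3 kcal/mol lies between the two, inside the margin; without the 4.1 kcal/mol of the rule the gap is 3.8 kcal/mol. This step's gas-phase barrier is better taken from ωB97M-V/def2-TZVP, which on the same geometries gives 8.5 kcal/mol.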